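In `N#C[C:5]1=[CH:10][CH2:1][S:4](=O)(=O)[CH2:8][CH:7]=[CH:6]1>>N#C/[C:5]([CH:10]=[CH2:1])=[CH:6]/[CH:7]=[CH2:8].O=[S:4]=O` the bonds to be broken are C1-S4 and C8-S4, and the bonds to be made are carbon-carbon double bonds between atoms already joined. As drawn, from left to right, this step is a cheletropic loss of sulfur dioxide from a 2,7-dihydrothiepine 1,1-dioxide to a hexa-1,3,5-triene whose middle double bond is cis along the chain. The reactant is a seven-membered ring closed through S4, which bears two oxo oxygens and is bound to the methylene carbons C1 and C8. C1 is attached to C10, and C8 is attached to C7. The ring holds two double bonds, one between C5 and C10 and one between C6 and C7, and these are linked through the single bond C5-C6. C5 carries the cyano group, while C6, C7 and C10 each bear one hydrogen. S4 leaves with both of its oxygens as sulfur dioxide, `O=S=O`. C1-C10, C5-C6 and C7-C8 each rise to a double bond, and C10-C5 and C6-C7 each drop to a single bond. In the open triene `[CH2:8]=[CH:7]/[CH:6]=[C:5](/C#N)[CH:10]=[CH2:1]`, C1 and C8 are methylene ends, and the cyano group stands on C5 in the middle double bond. On geometries from B3LYP-D3(BJ)/def2-SVP throughout: electronic energies in the gas phase, with barriers from the reactant at its lowest located minimum. The barrier of this step: 20.1 kcal/mol at B3LYP-D3(BJ)/def2-SVP; 25.1 kcal/mol at B3LYP-D3(BJ)/def2-TZVP; the move, +5.0 kcal/mol. For that change the class's median is +4.9 kcal/mol over 109 steps computed alike; eight of ten lie between +4.3 kcal/mol and +5.3 kcal/mol; this step lies inside that span. What carries over to a next step computed alike is the barrier at B3LYP-D3(BJ)/def2-SVP plus the class's median, with an allowance of 0.6 kcal/mol, as an estimate of the barrier at B3LYP-D3(BJ)/def2-TZVP: it held in eight of ten or more of these steps. Taken as it is, this step's barrier at B3LYP-D3(BJ)/def2-SVP misses the one at B3LYP-D3(BJ)/def2-TZVP by 5.0 kcal/mol; adding the median gives 25.0 kcal/mol and leaves 0.1 kcal/mol: within the allowance. This step is itself among the 109 steps counted. On the same geometries the more reliable ωB97M-V/def2-TZVP gives this step a barrier of 36.9 kcal/mol.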